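In `N/[CH:8]=[CH:6]/[N:7](O)[CH:9]=O>>N[CH:8]([CH:9]=O)/[CH:6]=[N:7]/O`, an amino group sits on C8 and a double bond joins C8 to C6. The other end of that unit is N7, which bears a hydroxyl group and a formyl group, and the formyl carbon is C9. On the right-hand side the formyl group stands on C8 beside the amino group, and N7 keeps its hydroxyl group and is joined to C6 by a double bond. By bond order is meant the Wiberg bond order in the IAO basis. Four bonds are involved: C9-C8 forms, N7-C9 breaks, N7-C6 rises to a double bond and C6-C8 drops to a single bond. The formyl group thus moves from N7 to C8, and the reacting atoms C8, C6, N7 and C9 form a ring of four atoms in the transition state.

From the structures the forecaster reasoned that the amino group on C8 and the nitrogen N7 at the far end of the double bond would make C8 a doubly activated nucleophilic terminus, a mistaken premise, since only N7 donates toward C8 and the amino group activates C6 instead. C9 would be the electrophile. Attack of C8 on C9 should come first through the tight four-membered arrangement. The forecaster expected the carbonyl oxygen to take up electron density during this attack. Such an acyl transfer would resemble a pseudopericyclic process and would keep the barrier beneath that of a pure four-electron pericyclic shift. The tight geometry and the loss of enamine conjugation should still add to the barrier. The forecaster concluded that addition at C9 would precede and drive the cleavage of N7-C9. The new C9-C8 bond should be advanced at the saddle point, while N7-C9 would still be largely intact. The nitrogen would depart afterward as its double bond to C6 formed. The forecaster pictured a fleeting tetrahedral-like region behind the transition state, and it reasoned that the path would run in two stages through one barrier. The transition state should be central on the overall coordinate.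

The two bonds to watch on this path are C9-C8 and N7-C9. Unless something else is named, an energy here is an electronic energy at B3LYP-D3(BJ)/def2-SVP in the gas phase, and a barrier is counted from the minimum at the reactant end of the path. Turning to C9 and these two bonds, 25% into the stretch of the path in which the bonds change, the electronic energy at B3LYP-D3(BJ)/def2-SVP in the gas phase stands at 31.0 kcal/mol above the minimum at the reactant end of the path; C9-C8 is 2.36 Å long (bond order 0.09), N7-C9 is 1.40 Å long (1.10). Where does the transition state lie? The transition state comes at 53% of the stretch of the path in which the bonds change. That point marks a 53.5 kcal/mol barrier in electronic energy above the minimum at the reactant end of the path at B3LYP-D3(BJ)/def2-SVP in the gas phase. Beside it stands a 51.8 kcal/mol barrier in electronic energy above the minimum at the reactant end of the path at ωB97M-V/def2-TZVP//B3LYP-D3(BJ)/def2-SVP in the gas phase. On the height of the saddle point, the blind forecast of 33.0 kcal/mol for the barrier in electronic energy above the minimum at the reactant end of the path at B3LYP-D3(BJ)/def2-SVP in the gas phase lies 20.5 kcal/mol under the calculated value. The blind forecast that the transition state would be central holds: judged by how far the bond changes have come, the transition state is central. In what sequence do C9-C8 and N7-C9 change? The forecast that C9-C8 would change before N7-C9 along the path has the numbers leaning in its favor: they put C9-C8 ahead, though not by enough on every measure for a firm call. C9-C8 is half changed at 50% of the stretch of the path in which the bonds change, and N7-C9 is half changed at 58% of that stretch. For the overall shape of the path, the blind forecast that the path would run in two stages does not hold: the path runs in one stage. Attention returns to C9, where 99% into the stretch of the path in which the bonds change, the electronic energy at B3LYP-D3(BJ)/def2-SVP in the gas phase stands at 24.9 kcal/mol above the minimum at the reactant end of the path; C9-C8 is 1.56 Å long (bond order 0.91), N7-C9 is 2.22 Å long (0.10). At 99% of that stretch the path is not yet at its end: the energy there lies 14.1 kcal/mol above the minimum at the product end of the path. The calculation arrives at a reaction energy in electronic energy between the minima at the two ends of the path at B3LYP-D3(BJ)/def2-SVP in the gas phase that comes to 10.8 kcal/mol.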